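The forecaster's first thought on seeing `CC(=O)C[S:6]C.C/C=C/[CH2:9][Br:7]>>C/C=C/[CH2:9][S@+:6](C)CC(C)=O.[Br-:7]` was of a sulfur that should reach for C9 from the side opposite the bromine. As drawn, from left to right, this step is a bimolecular alkylation of a sulfide by an alkyl halide to a sulfonium salt. Partner A is `C[S:6]CC(C)=O`, which bears S6, and partner B is `C/C=C/[CH2:9][Br:7]`, which bears Br7 and C9.

Partner A has its sulfur between a methyl group and a methylene group, and that methylene is joined to a ketone carbon. Partner B is a chain of four carbons with a double bond in the middle and the bromine on the end carbon C9. S6-C9 forms and C9-Br7 breaks, which leaves S6 with three carbon neighbours and a formal positive charge, and the bromine as a bromide anion.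

The forecaster judged C9 a favourable carbon to attack, primary and next to a double bond. It reasoned that the soft sulfur would be well matched to this soft carbon. The forecaster thought the ketone group one carbon from the sulfur would pull electron density away and push the barrier upward. It expected the loss of freedom in bringing two molecules together to add to the free energy barrier. It also expected the polar medium to help two neutral molecules become ions. The forecaster weighed these points and settled on a figure for the barrier. The forecaster pictured S6-C9 and C9-Br7 at one shared distance at the transition state. The forecaster concluded that the two partial bonds would be equally developed, and that the transition state would be central.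

The computed orbitals of the separate molecules place the HOMO of partner A at -6.5 eV at B3LYP-D3(BJ)/ma-def2-SVP (with p functions on hydrogen) and the LUMO of partner B at -1.3 eV at B3LYP-D3(BJ)/ma-def2-SVP (with p functions on hydrogen). The gap from the HOMO of partner B to the LUMO of partner A at B3LYP-D3(BJ)/ma-def2-SVP (with p functions on hydrogen), 5.8 eV, is larger than the gap from the HOMO of partner A to the LUMO of partner B at B3LYP-D3(BJ)/ma-def2-SVP (with p functions on hydrogen), 5.2 eV.

The bond that must break is the place to begin on the geometry. Partner B enters with a C9-Br7 distance of 2.03 Å at the reactant end of the path. The optimised saddle point has a C9-Br7 distance of 2.75 Å at the transition state. The forecast of 2.45 Å for C9-Br7 came out 0.30 Å too short.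

The new bond ends up with an S6-C9 distance of 1.87 Å at the product end of the path. The saddle point has an S6-C9 distance of 2.66 Å at the transition state. The forecast of 2.45 Å for S6-C9 came out 0.21 Å too short.

For the electrons, the charges are IAO charges and the bond orders are of Wiberg's kind, in the IAO basis. The saddle point carries an S6-C9 bond order of 0.26 at the transition state and a C9-Br7 bond order of 0.28. S6-C9 stands at 29% of its change in bond order, while C9-Br7 stands at 70% of its change in bond order. The two forming and breaking bonds have made 49% of their change in bond order on average. As to the overall look of the saddle point, the blind forecast that the transition state would be central holds: the transition state is central. At the transition state, S6-C9 is less advanced than C9-Br7, and along the path the bonds change in one stage.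

The path opens with S6 with a charge of 0.08 e at the reactant end of the path and Br7 with a charge of -0.18 e. The saddle point brings S6 with a charge of 0.26 e at the transition state and Br7 with a charge of -0.75 e. Partner A has given up 0.24 e of charge at the transition state, and partner B has taken up 0.24 e of charge at the transition state.

That leaves the energies. For these, unless something else is named, an energy here is a free energy (harmonic, 1 atm) at B3LYP-D3(BJ)/ma-def2-SVP (with p functions on hydrogen) in a conductor-like polarizable continuum model of acetonitrile, and a barrier is counted from the separated molecules; the geometries were optimised in that medium too. Between the two ends of the step the calculation has a reaction energy in free energy (harmonic, 1 atm) between the separate, relaxed molecules of the two sides at B3LYP-D3(BJ)/ma-def2-SVP (with p functions on hydrogen) in a conductor-like polarizable continuum model of acetonitrile that comes to -0.9 kcal/mol.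

The climb comes next. One figure for it is a barrier of 20.9 kcal/mol in free energy (harmonic, 1 atm) above the separated molecules at PBE0-D3(BJ)/def2-TZVP//B3LYP-D3(BJ)/ma-def2-SVP (with p functions on hydrogen) in a conductor-like polarizable continuum model of acetonitrile. Beside it stands a barrier of 24.4 kcal/mol in free energy (harmonic, 1 atm) above the separated molecules at ωB97M-V/def2-TZVP//B3LYP-D3(BJ)/ma-def2-SVP (with p functions on hydrogen) in a conductor-like polarizable continuum model of acetonitrile. A third figure is a barrier of 23.7 kcal/mol in free energy (harmonic, 1 atm) above the separated molecules at ωB97X-D/def2-TZVP//B3LYP-D3(BJ)/ma-def2-SVP (with p functions on hydrogen) in a conductor-like polarizable continuum model of acetonitrile. Then comes a barrier of 15.3 kcal/mol in free energy (harmonic, 1 atm) above the separated molecules at B3LYP-D3(BJ)/ma-def2-SVP (with p functions on hydrogen) in a conductor-like polarizable continuum model of acetonitrile. The blind forecast of 22.0 kcal/mol for the barrier in free energy (harmonic, 1 atm) above the separated molecules at B3LYP-D3(BJ)/ma-def2-SVP (with p functions on hydrogen) in a conductor-like polarizable continuum model of acetonitrile came out 6.7 kcal/mol too high.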